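The bonds to be broken in `FC(F)(F)[C:9]1=[C:1](c2cccc(Cl)c2)[CH2:8][N:5]=[N:2][CH2:3]1>>FC(F)(F)[C:9]([C:1](c1cccc(Cl)c1)=[CH2:8])=[CH2:3].[N:5]#[N:2]` are C8-N5 and C3-N2, and no pair of atoms that stands apart on the left is joined on the right. The step drawn here, read from left to right, is a retro-Diels-Alder loss of dinitrogen from a 3,6-dihydropyridazine to a diene. The left side is a single molecule, a six-membered ring of four carbons and two nitrogens, with the ring atoms running C9, C1, C8, N5, N2, C3. Within this ring a double bond joins N5 and N2, and another joins C9 and C1. C8 and C3 are methylene carbons, each standing between a nitrogen and a carbon of the ring's carbon-carbon double bond. C9 bears the trifluoromethyl group, and C1 bears a phenyl ring with chlorine at a meta position. The right side holds two molecules. One is dinitrogen, in which N2-N5 rises to a triple bond, and each nitrogen has the other as its sole bonding partner. The other is the diene `[CH2:8]=[C:1]([C:9](=[CH2:3])C(F)(F)F)c1cccc(Cl)c1`, an open chain of four carbons running C8, C1, C9, C3, with the two methylene carbons at its ends. In this chain C8-C1 rises to a double bond, C9-C3 rises to a double bond, and C1-C9 drops to a single bond. The two substituted carbons, C1 and C9, are the inner atoms of the chain. All energies are electronic energies in the gas phase; the geometries come from B3LYP-D3(BJ)/def2-SVP and stay the same at both levels; by reaction energy is meant the difference between the separate, relaxed molecules of the two sides. This step's reaction energy reads -29.6 kcal/mol at B3LYP-D3(BJ)/def2-SVP and -36.2 kcal/mol at B3LYP-D3(BJ)/def2-TZVP; the shift is -6.6 kcal/mol. Among the 345 steps counted for this class, the shift has a median of -6.1 kcal/mol, eight of ten from -6.6 kcal/mol to -5.5 kcal/mol; this step, one of those counted, lies at the lower end of that span. For a further step in this class, the reaction energy at B3LYP-D3(BJ)/def2-TZVP is estimated as the one at B3LYP-D3(BJ)/def2-SVP less 6.1 kcal/mol; the margin is 0.6 kcal/mol, that span's farthest reach from its median; the margin tells how well the one level can stand in for the other in this class, not how accurate either is. Worked on this step, -29.6 kcal/mol less 6.1 kcal/mol makes -35.7 kcal/mol; the calculation at B3LYP-D3(BJ)/def2-TZVP has -36.2 kcal/mol, 0.5 kcal/mol away, inside the margin.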